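For the step `[BH3-:7][NH3+:2].C[C@H](c1ccc(Br)cc1)[CH:5]=[O:8]>>[BH2:7][NH2:2].C[C@H](c1ccc(Br)cc1)[CH2:5][OH:8]`, which bonds change, and how high is the barrier?

On the left, the boron atom B7 carries three hydrogens, H7 among them, and a formal negative charge. The nitrogen atom N2 next to it also carries three hydrogens, H2 among them, and a formal positive charge. The partner is an aldehyde. Its carbonyl carbon C5 bears one hydrogen and a double bond to O8, and the third neighbour of C5 is a stereogenic carbon that holds a methyl group, a hydrogen and a para-bromophenyl ring. Across the arrow, nothing changes at that stereogenic carbon, at the methyl group, on the ring or at the bromine, so the chemistry is confined to the boron-nitrogen pair and the carbonyl group.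

On the right, the aldehyde has become a primary alcohol: C5 now carries two hydrogens, one of them the former H7, and O8 carries the former H2. The other product has two hydrogens on boron, two on nitrogen, and no formal charge on either atom.

Reading across the arrow, the B7-H7 bond breaks and the H7-C5 bond forms, so a hydrogen from boron ends on the carbonyl carbon. The H2-N2 bond breaks and the H2-O8 bond forms, so a hydrogen from nitrogen ends on the carbonyl oxygen. C5-O8 drops to a single bond. The two hydrogens start on neighbouring atoms and end on neighbouring atoms, one at each end of the carbonyl group, and two bonds form and two break in this one step. How high is the barrier of this double transfer?

Energies are electronic, at B3LYP-D3(BJ)/def2-SVP; the barrier is counted from the complex of the two partners; each number in a solvent rests on single points at the gas-phase geometries and is set against the gas phase; 0.5 kcal/mol or less counts as about the same. The calculation gives the step a barrier of 8.9 kcal/mol in the gas phase. Acetonitrile raises the barrier by 4.4 kcal/mol in the conductor-like model and raises it by 6.1 kcal/mol in SMD. B7 and N2 are joined to each other in the adduct and in the product as drawn. Toluene raises the barrier by 2.5 kcal/mol in the conductor-like model and raises it by 2.8 kcal/mol in SMD. Acetonitrile leaves the barrier 1.9 kcal/mol above where toluene leaves it, both in the conductor-like model. By charge is meant the IAO charge. The named atoms are B7 and N2 of the adduct, H2 on N2, H7 on B7, and C5 and O8 of the carbonyl group; at them the B7-H7 and H2-N2 bonds break, the H7-C5 and H2-O8 bonds form, and C5-O8 drops to a single bond. At the transition state the named atoms bear about as much charge, signs aside, as at the reactant end of the path. Of every 100 steps computed alike whose named atoms bear about as much charge, signs aside, at the transition state, acetonitrile in the conductor-like model lowers the barrier in 46, leaves it about the same in 36 and raises it in 18: this step is one of the 18 with the higher barrier; in SMD acetonitrile raises this step's barrier.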